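`CO[c:4]1o[cH:5][cH:7][cH:1]1.FC(F)[CH:9]=[O:8]`

Which ring carbon of `CO[c:4]1o[cH:5][cH:7][cH:1]1` takes C9 of `FC(F)[CH:9]=[O:8]`, C4 or C5?

I read the drawing. The ring has five atoms. C4 carries the methoxy group and stands beside the ring oxygen. C5 stands on the other side of that oxygen and carries a hydrogen. C1 and C7 lie between them. In the partner, C9 is doubly bonded to O8 and carries the difluoromethyl group. C4 and C5 are the two ring ends, C9 and O8 are the two atoms to meet them, and I count two ways to pair them.

I write one out, the exo ortho path: `CO[c:4]1o[cH:5][cH:7][cH:1]1.FC(F)[CH:9]=[O:8]>>CO[C@:4]12O[C@H:5]([CH:7]=[CH:1]1)[O:8][C@H:9]2C(F)F`. C4-C9 and C5-O8 form. The endo ortho path makes the same bonds and ends in `CO[C@]12C=C[C@H](O[C@@H]1C(F)F)O2`. The meta pairing swaps the ends: `CO[c:4]1o[cH:5][cH:7][cH:1]1.FC(F)[CH:9]=[O:8]>>CO[C@:4]12O[C@H:5]([CH:7]=[CH:1]1)[C@@H:9](C(F)F)[O:8]2`. That is the exo meta path, where C5-C9 and C4-O8 form. The endo meta path makes those same bonds and ends in `CO[C@@]12C=C[C@@H](O1)[C@H](C(F)F)O2`.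

I check the products. In the ortho products C4 carries two oxygens and C5 carries two. In the meta products C4 carries three oxygens and C5 carries one. On all four paths C1-C7 rises to a double bond, while C4-C1, C7-C5 and C9-O8 each drop to a single bond. The reacting atoms form a ring of six atoms at each transition state.

That makes four paths, and I put three questions. How far has each new bond come at its transition state? How high is each barrier? What goes along with the barrier?

One convention goes down now: bond orders are Wiberg bond orders in the IAO basis and charges are IAO charges, at B3LYP-D3(BJ)/def2-SVP.

I go to the exo ortho path. Its saddle point has lengths of 1.95 Å for C4-C9 and 1.95 Å for C5-O8 at the transition state of the exo ortho path. I move on to the endo ortho path. The optimised structure has lengths of 1.93 Å for C4-C9 and 2.01 Å for C5-O8 at the transition state of the endo ortho path. Which new bond has come further here? At the transition state of the endo ortho path, C4-C9 is further along than C5-O8.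

Now the meta pairing, exo. The calculation finds lengths of 1.84 Å for C5-C9 and 2.22 Å for C4-O8 at the transition state of the exo meta path. How do these two new bonds stand against each other? At the transition state of the exo meta path, C4-O8 is less advanced than C5-C9. Then endo meta. Here I read lengths of 1.81 Å for C5-C9 and 2.20 Å for C4-O8 at the transition state of the endo meta path. I ask the same of this pair. At the transition state of the endo meta path, C5-C9 is further along than C4-O8. Where do the four saddle points stand along their paths? The transition state is central in all four paths.

I commit to the heights now. Here the level is ωB97M-V/def2-TZVP//B3LYP-D3(BJ)/def2-SVP in the gas phase, energies are told in electronic energy and a barrier is measured from the separated molecules, save where something else is named. In rising order of the barrier in electronic energy above the separated molecules at ωB97M-V/def2-TZVP//B3LYP-D3(BJ)/def2-SVP in the gas phase: the endo meta path, 7.0 kcal/mol, and the exo meta path, 7.9 kcal/mol, about the same; the endo ortho path, 17.9 kcal/mol; the exo ortho path, 20.1 kcal/mol.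

I set the two meta paths side by side. The barrier in electronic energy above the separated molecules at ωB97M-V/def2-TZVP//B3LYP-D3(BJ)/def2-SVP in the gas phase of the exo meta path and that of the endo meta path lie 0.9 kcal/mol apart, which counts as about the same. The endo meta path and the exo meta path lie too close to name a winner. Next I set each ortho path beside endo meta. The barrier in electronic energy above the separated molecules at ωB97M-V/def2-TZVP//B3LYP-D3(BJ)/def2-SVP in the gas phase of the endo ortho path lies 10.9 kcal/mol above that of the endo meta path. The barrier in electronic energy above the separated molecules at ωB97M-V/def2-TZVP//B3LYP-D3(BJ)/def2-SVP in the gas phase of the exo ortho path lies 13.1 kcal/mol above that of the endo meta path.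

What differs at the saddle points? I look at the bonding atoms, the ring carbons in the exo forms. The ortho pairing shows a charge of 0.35 e on C4 at the transition state of the exo ortho path and a charge of 0.17 e on C5. The meta pairing shows a charge of 0.02 e on C5 at the transition state of the exo meta path and a charge of 0.48 e on C4.

Then the carbonyl atoms. In rising order of the charge on C9 at the transition state: the exo ortho path, 0.06 e, and the endo ortho path, 0.07 e, about the same; the endo meta path, 0.11 e, and the exo meta path, 0.12 e, about the same. Across the carbonyl, in rising order of the charge on O8 at the transition state: the endo meta path, -0.56 e, and the exo meta path, -0.56 e, about the same; the endo ortho path, -0.47 e, and the exo ortho path, -0.46 e, about the same.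

Does the charge on C9 go along with the barrier?

Among the four paths, in every pair that differs in both, the lower barrier in electronic energy above the separated molecules at ωB97M-V/def2-TZVP//B3LYP-D3(BJ)/def2-SVP in the gas phase goes with the more positive charge on C9 at the transition state; in one further pair the barrier differs though that charge does not.

Now the reaction energies. In rising order of the reaction energy in electronic energy between the separate, relaxed molecules of the two sides at ωB97M-V/def2-TZVP//B3LYP-D3(BJ)/def2-SVP in the gas phase: the exo meta path, -13.1 kcal/mol, and the endo meta path, -12.2 kcal/mol, about the same; the exo ortho path, -6.7 kcal/mol, and the endo ortho path, -6.5 kcal/mol, about the same.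

Does the reaction energy go along with the barrier here?

Among the four paths, in every pair that differs in both, the lower barrier in electronic energy above the separated molecules at ωB97M-V/def2-TZVP//B3LYP-D3(BJ)/def2-SVP in the gas phase goes with the lower reaction energy between the separate, relaxed molecules of the two sides; in one further pair the barrier differs though the reaction energy does not.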